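A forecaster had the structures of this step and the bonds that change in front of it, and none of the calculation's numbers. The reaction as drawn is `c1(ccccc1)/C=C(/[C:9]([O-:3])=O)CN1CCN(CC1)c1cccc(Cl)c1Cl.C[CH2:5][Br:8]>>c1ccccc1/C=C(\CN1CCN(c2cccc(c2Cl)Cl)CC1)[C:9]([O:3][CH2:5]C)=O.[Br-:8]`. The change drawn is a displacement of halide from an alkyl halide by a carboxylate. In the drawing, the O3-C5 bond forms and the C5-Br8 bond breaks, and bromide leaves as the second product. C5 is a methylene carbon that bears a methyl group. C9 is the carboxylate carbon of the substrate, and its neighbouring carbon carries a benzylidene group and a methylene linked to a piperazine nitrogen.

The forecaster judged the carboxylate to be a delocalised and only moderately basic oxygen nucleophile. It expected the two reactants to be tightly bound to one another, with the carboxylate held against the polarised ethyl hydrogens. The forecaster thought the methyl group on C5 would hinder backside attack and raise the barrier. The forecaster argued that the acrylate and benzylidene groups would act only weakly on the reacting centre. It reasoned that the free energy barrier would lie close to the electronic one because the reactants would lose little entropy on reaching the transition state. The forecaster concluded with a single figure for the barrier. It expected an exergonic step and a somewhat early transition state. It reasoned that a weak oxygen nucleophile would need considerable bond making all the same. The forecaster expected a stretched C5-Br8 bond and a forming O3-C5 bond at the transition state, with a length guessed for each.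

How high is the step? The origin of both energies and geometries is a neural network potential named OrbMol v2. Barriers count from the complex of both partners, as gas-phase free energy (low modes after Grimme, 1 atm and 298 K), unless said otherwise. The calculation puts the step at a 16.2 kcal/mol barrier, and the blind guess of 19.0 kcal/mol for the barrier lies 2.8 kcal/mol over the calculated value. The path was followed from one initial conformer.

The two drawn bonds supply the reference lengths: an O3-C5 distance of 1.46 Å in the path's last minimum and a C5-Br8 distance of 1.98 Å at the path's start. Wiberg bond orders and charges are from GFN2-xTB. The computation finds a bond order of 0.30 for O3-C5 at the saddle point and a bond order of 0.53 for C5-Br8. Beside them stands a bond order of 1.40 for C9-O3. On the oxygen side the computed structure has an O3-C5 separation of 2.06 Å at the saddle point, and the guess of 2.00 Å for O3-C5 is 0.06 Å shorter than the calculated value. On the bromine side the optimised structure has C5-Br8 of length 2.46 Å at the transition state. The guess of 2.33 Å for C5-Br8 is 0.13 Å shorter than the calculated value. The potential was trained to match ωB97M-V in def2-TZVPD.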